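What sits on the reacting atoms, as drawn? Nothing can be claimed until the drawing is in front of us: `C=C/[CH:8]=[N+:9](/C)[CH2-:7].CC(=O)[C:3]#[CH:6]>>C=C[C@H:8]1[N:9](C)[CH2:7][C:3](C(C)=O)=[CH:6]1`. Partner A is `C=C/[CH:8]=[N+:9](\[CH2-:7])C`, which bears C7, C8 and N9, and partner B is `[CH:6]#[C:3]C(C)=O`, which bears C3 and C6. As drawn, from left to right, this step is a 1,3-dipolar cycloaddition of an azomethine ylide to an alkyne.

In partner A, N9 carries a methyl group and stands between C7, a bare methylene end, and C8, which bears a vinyl group. In partner B, the acetyl group sits on C3, and C6 is the terminal carbon with its hydrogen. Two bonds have to form, C8-C6 and C7-C3. C8-N9 is drawn double in partner A and drops to a single bond. C6-C3 is drawn triple in partner B and double in the product. The product as drawn holds a five-membered ring.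

What could be expected from these structures alone? The forecaster reasoned that C6 should be the electrophilic site of partner B, since attack there would push electron density onto C3 and into the acetyl group. It expected C8-C6 to run ahead of C7-C3 for that reason. C8-C6 would then be the shorter bond at the transition state, and C7-C3 would stay long. The forecaster thought the barrier should carry a penalty for bringing two molecules together. It judged that this pairing would leave the most nucleophilic end unmatched with the most electrophilic end, which should raise the cost.

A sceptic wants the geometry next: how long are the two new bonds at the saddle point? The optimised structure has lengths of 2.26 Å for C8-C6 and 2.62 Å for C7-C3 at the transition state, and it shows a single imaginary frequency of 278i cm-1. For comparison, the finished ring has C8-C6 measuring 1.51 Å at the product end of the path and C7-C3 measuring 1.51 Å. On the distance C8-C6, the blind forecast of 2.20 Å for C8-C6 at the transition state turned out 0.06 Å too short, which counts as a hit. The forecast of 2.50 Å for C7-C3 turned out 0.12 Å too short, which counts as a hit.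

Distances alone leave open how far each bond has come, and that needs a definition. Bond orders are Wiberg bond orders in the IAO basis and charges are IAO charges, at B3LYP-D3(BJ)/def2-SVP. The saddle point has a bond order of 0.29 for C8-C6 at the transition state and a bond order of 0.15 for C7-C3. C8-C6 stands at 25% of its change in bond order, and C7-C3 stands at 12% of its change in bond order. Along the path C7-C3 lags behind C8-C6. The blind forecast that C8-C6 would be further along than C7-C3 at the transition state has the numbers leaning in its favour: they put C8-C6 ahead, though not by enough on every measure for a firm call. Where does this point lie on the path? The transition state is early, and along the path the bonds change in one stage.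

Which partner gives electrons? Partner A has given up 0.27 e of charge at the transition state, and partner B has taken up 0.27 e of charge at the transition state. Among the frontier orbitals, the gap from the HOMO of partner A to the LUMO of partner B at B3LYP-D3(BJ)/def2-SVP, 2.4 eV, is smaller than the gap from the HOMO of partner B to the LUMO of partner A at B3LYP-D3(BJ)/def2-SVP, 6.5 eV.

How high is the climb, and where does it end? One convention has to be fixed beforehand: energies are given in free energy (harmonic, 1 M) at M06-2X/def2-TZVP//B3LYP-D3(BJ)/def2-SVP in the gas phase and a barrier is counted from the separated molecules, unless something else is named. The calculation arrives at a barrier of 7.2 kcal/mol at M06-2X/def2-TZVP//B3LYP-D3(BJ)/def2-SVP in the gas phase, in free energy (harmonic, 1 M), above the separated molecules. The blind forecast of 18.0 kcal/mol for the barrier in free energy (harmonic, 1 M) above the separated molecules at M06-2X/def2-TZVP//B3LYP-D3(BJ)/def2-SVP in the gas phase turned out 10.8 kcal/mol too high. The step ends with a -65.0 kcal/mol reaction energy at M06-2X/def2-TZVP//B3LYP-D3(BJ)/def2-SVP in the gas phase, in free energy (harmonic, 1 M), between the separate, relaxed molecules of the two sides.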